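The forecaster could see two drawn reactants, one drawn product, the list of bonds that change, and the kind of calculation asked for. It could see no geometry of the saddle point, no bond order and no energy.

The reactants are ethylene, `[CH2:4]=[CH2:5]`, and `N[N:6](N)[CH2:3]O`; the product is `N[N:6](N)[CH2:5][CH2:4][CH2:3]O`. In the second reactant C3 is a methylene carbon that bears a hydroxyl group and is bonded to N6, and N6 bears two amino groups. In the product the two carbons of ethylene sit between C3 and N6. Read off the drawings, C3-N6 breaks, C3-C4 forms and C5-N6 forms. The four reacting atoms C3, C4, C5 and N6 make a ring of four at the transition state.

The forecaster reasoned that a ring of four is a cramped and electronically awkward arrangement, and that engaging both carbons of the double bond at once should be expensive. It thought that the oxygen lone pair next to C3 could steady positive charge on that carbon as C3-N6 stretches, and that the two amino groups would make N6 a good nucleophile toward C5. To the forecaster these groups would soften the cost, but it expected them to leave the barrier in the range of a forbidden-type thermal insertion. The forecaster argued that trading one pi bond for sigma bonds should release energy, which it thought would pull the transition state somewhat toward the reactants. It expected the four-membered ring to work against that pull, so its guess for the position was central. On the geometry, the forecaster pictured C3-N6 stretched beyond a normal single bond and expected C3-C4 to be somewhat longer than that.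

The energies are electronic energies at B3LYP-D3/TZVP in the gas phase, each side as the set optimised it, each molecule on its own: the energies and the saddle point come from the RGD1 data set, which assigned the saddle point to this reaction with a trained classifier and reports no path followed from it at a DFT level. Ours are the bond orders (Wiberg, IAO basis) and the IAO charges, at B3LYP-D3(BJ)/def2-SVP on the set's geometries.

The geometry of the four-membered ring comes before the energies. The saddle point shows C3-C4 at 2.60 Å and C5-N6 at 1.53 Å and C3-N6 at 2.11 Å at the transition state. The bond orders of the calculation give each bond's share of its change: C3-C4 has made 40% of its change in bond order, C5-N6 has made 87% of its change in bond order, and C3-N6 has made 64% of its change in bond order. On the two new bonds: C5-N6 is further along than C3-C4 at the transition state. The former double bond of ethylene shows a C5-C4 bond order of 1.13 at the transition state. For the charges on the two ethylene carbons the calculation gives C4 with a charge of -0.58 e and C5 with a charge of -0.15 e. As an overall figure, on average the three forming and breaking bonds stand at 64% of their change in bond order.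

Now the energies. The calculation gives a 72.4 kcal/mol barrier above the separate reactants. For the step as a whole it gives a reaction energy of -18.3 kcal/mol. For the way back it gives a reverse barrier of 90.8 kcal/mol above the product.

That leaves the four verdicts, item by item. On the breaking bond: the blind forecast of 2.05 Å for C3-N6 at the transition state is 0.06 Å shorter than the calculated value and counts as a hit. On the new carbon-carbon bond: the forecast of 2.15 Å for C3-C4 is 0.45 Å shorter than the calculated value. On the position of the saddle point: the blind forecast that the transition state would be central does not hold: this is a late transition state. On the height of the climb: the blind forecast of 44.0 kcal/mol for the barrier lies 28.4 kcal/mol under the calculated value.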